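The bonds at stake in `C[C@H:4]1[CH:1]=[C:7](Oc2ccccc2)[O:8]1>>C/[CH:4]=[CH:1]/[C:7](Oc1ccccc1)=[O:8]` are four: O8-C4 breaks, O8-C7 rises to a double bond, C1-C4 rises to a double bond, and C7-C1 drops to a single bond. No pair of atoms that stands apart in the reactant is joined in the product, so the step forms no new bond: it breaks one and changes the order of three. The reactant `C[C@H:4]1[CH:1]=[C:7](Oc2ccccc2)[O:8]1` is a four-membered ring of three carbons and one oxygen. In it, C7 bears the phenoxy group and is joined to O8 by a single bond and to C1 by a double bond. C1 carries one hydrogen. C4 is the one saturated ring carbon: it bears the methyl group and a hydrogen, and it is a stereocentre. O8 links C4 to C7. Breaking O8-C4 opens the ring, and the four ring atoms become a chain that runs from C4 through C1 and C7 to O8. The product `C/[CH:4]=[CH:1]/[C:7](=[O:8])Oc1ccccc1` is built on that chain: it is an open-chain phenyl ester, with O8 as the carbonyl oxygen on C7, the phenoxy group still on C7, and a double bond between C1 and C4 that is drawn trans, with the methyl group and C7 on opposite sides. C4 is a doubly bonded carbon in the product, and the stereocentre of the reactant is gone. The phenyl ring and the methyl group keep their bonds throughout. As an electron count, two pairs move round the ring of the reactant: the pair of O8-C4 passes to C1-C4, and the pi pair of C7-C1 passes to O8-C7. How high is the saddle point between these two structures? Energies are electronic, at B3LYP-D3(BJ)/def2-SVP; the barrier is counted from the minimum at the reactant end of the path; each number in a solvent rests on single points at the gas-phase geometries and is set against the gas phase; 0.5 kcal/mol or less counts as about the same. In the calculation, this ring opening has a barrier of 17.3 kcal/mol in the gas phase. The conductor-like model lowers the barrier by 1.5 kcal/mol in acetonitrile and lowers it by 0.8 kcal/mol in toluene. SMD lowers the barrier by 1.3 kcal/mol in acetonitrile and lowers it by 0.6 kcal/mol in toluene. Which of the two continuum models is used, the conductor-like one or SMD, moves the barrier by no more than 0.5 kcal/mol for either solvent. By charge is meant the IAO charge. The labelled atoms are the ring atoms C1, C4, C7 and O8 of the reactant as drawn, and the bonds that change at them are O8-C4, O8-C7, C1-C4 and C7-C1. Signs aside, the labelled atoms bear 0.18 e more charge at the transition state than at the reactant end of the path. Take 100 steps computed alike whose labelled atoms bear over 0.10 e more charge, signs aside, at the transition state: acetonitrile in the conductor-like model lowers the barrier in 64 of them, leaves it about the same in 20 and raises it in 16; this step is among the 64 with the lower barrier; in SMD acetonitrile lowers this step's barrier.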